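The question is what barrier the step `C[CH2:1][N:7](N)[C:9](O)=[O:3]>>C[CH2:1][O:3]/[C:9](O)=[N:7]/N` has in two kinds of calculation on one set of geometries, where that step stands among its like, and what to allow for on a next step of its class. As drawn, N7 carries an ethyl group through its methylene carbon C1, an amino group and the carbonyl carbon C9, and C9 carries a hydroxyl group and the double-bonded O3. What changes in this step is this: a carbon-oxygen bond forms, a carbon-nitrogen bond breaks, a carbon-nitrogen single bond becomes a double bond and a carbon-oxygen double bond becomes a single bond; the class of this step holds steps that start from one molecule, taken from two public data sets and computed anew, that share one pattern of such changes with it. In the steps of one class the same bonds change and the same ones share an atom; the members have at most 10 non-hydrogen atoms. The reactant is a carbamic acid with both the ethyl and the amino group on its nitrogen. The ethyl group changes its place from N7 to O3, with C1 still bearing its methyl group: C1-O3 forms and C1-N7 breaks. C9-N7 rises to a double bond and C9-O3 drops to a single bond. At the saddle point the reacting atoms C1, O3, C9 and N7 form a ring of four atoms. New in the product are the ethoxy group, in which O3 now bears C1 and C9, and the C9-N7 double bond, with N7 now bearing only C9 and the amino group. Counted from the minimum at the reactant end of the path: electronic energies, gas phase, geometries from B3LYP-D3(BJ)/def2-SVP throughout. At B3LYP-D3(BJ)/def2-SVP this step's barrier is 74.4 kcal/mol, at ωB97M-V/def2-TZVP 76.5 kcal/mol: a move by +2.1 kcal/mol. Over 122 steps of the class, computed alike, that change has a median of -1.3 kcal/mol; its middle eight tenths run from -2.6 kcal/mol to +2.0 kcal/mol: this step lies over the upper end of that span. A median move of -1.3 kcal/mol is less than the scatter around it: the allowance counts for more than the median; for a next step computed alike expect the barrier at ωB97M-V/def2-TZVP within 3.3 kcal/mol of its barrier at B3LYP-D3(BJ)/def2-SVP plus the class's median: the sum lay that near in eight of ten or more of the steps counted. If nothing is added, this step's barrier at B3LYP-D3(BJ)/def2-SVP is 2.1 kcal/mol off the one at ωB97M-V/def2-TZVP; with the median added the sum reads 73.1 kcal/mol and misses by 3.4 kcal/mol: outside the allowance; here the barrier at B3LYP-D3(BJ)/def2-SVP taken as it is lies nearer than the sum. The 122 steps counted include this step.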